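Let us start with what sits around the reacting atoms, and put the reaction on the board: `CC(=O)/[CH:5]=[N+:1](/C)[O-:7].C[C:2](C(=O)C(F)(F)F)=[CH2:6]>>CC(=O)[C@H:5]1[N:1](C)[O:7][CH2:6][C@@:2]1(C)C(=O)C(F)(F)F`. C5 carries a hydrogen and the acetyl group, and a double bond joins it to N1. N1 carries a methyl group and the formal positive charge, and its neighbour O7 carries the formal negative charge. On the other molecule, C2 bears a methyl group and the trifluoroacetyl group, and a double bond joins it to C6, a bare methylene end. The step drawn here, read from left to right, is a 1,3-dipolar cycloaddition of a nitrone to an alkene. Two bonds form, C5-C2 and O7-C6, and the product holds a five-membered ring. C5-N1 drops to a single bond, and C2-C6 drops to a single bond in the same step.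

We take the saddle point and the minima on both sides as optimised at B3LYP-D3(BJ)/def2-SVP. At that saddle point the reacting atoms form a ring of five atoms, and the arrangement is exo. Every other level here is a single point on those geometries. How high is the barrier at each level? What reaction energy does each level give? And what shift does each single point bring against the geometry's own level?

Unless something else is named, barriers are counted from the separated molecules and given in electronic energy, in the gas phase, at B3LYP-D3(BJ)/def2-SVP. The optimisation's own level gives a 7.0 kcal/mol barrier in electronic energy above the separated molecules at B3LYP-D3(BJ)/def2-SVP in the gas phase. Our first single point brings an 18.6 kcal/mol barrier in electronic energy above the separated molecules at B3LYP/6-31G(d)//B3LYP-D3(BJ)/def2-SVP in the gas phase. Next on the board comes a 7.4 kcal/mol barrier in electronic energy above the separated molecules at M06-2X/6-31G(d)//B3LYP-D3(BJ)/def2-SVP in the gas phase. Staying with that name, we write down a 10.3 kcal/mol barrier in electronic energy above the separated molecules at M06-2X/6-311+G(d,p)//B3LYP-D3(BJ)/def2-SVP in the gas phase. The calculation then brings an 11.9 kcal/mol barrier in electronic energy above the separated molecules at PBE0-D3(BJ)/def2-TZVP//B3LYP-D3(BJ)/def2-SVP in the gas phase, and the final entry is a 15.5 kcal/mol barrier in electronic energy above the separated molecules at ωB97X-D/def2-TZVP//B3LYP-D3(BJ)/def2-SVP in the gas phase.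

Now the reaction energies, in the same order. The geometry's own level comes with a -22.8 kcal/mol reaction energy in electronic energy between the separate, relaxed molecules of the two sides at B3LYP-D3(BJ)/def2-SVP in the gas phase, and the first single point with a -12.9 kcal/mol reaction energy in electronic energy between the separate, relaxed molecules of the two sides at B3LYP/6-31G(d)//B3LYP-D3(BJ)/def2-SVP in the gas phase. We then write a -33.9 kcal/mol reaction energy in electronic energy between the separate, relaxed molecules of the two sides at M06-2X/6-31G(d)//B3LYP-D3(BJ)/def2-SVP in the gas phase beside a -28.9 kcal/mol reaction energy in electronic energy between the separate, relaxed molecules of the two sides at M06-2X/6-311+G(d,p)//B3LYP-D3(BJ)/def2-SVP in the gas phase. The final two entries are a -22.8 kcal/mol reaction energy in electronic energy between the separate, relaxed molecules of the two sides at PBE0-D3(BJ)/def2-TZVP//B3LYP-D3(BJ)/def2-SVP in the gas phase and a -22.5 kcal/mol reaction energy in electronic energy between the separate, relaxed molecules of the two sides at ωB97X-D/def2-TZVP//B3LYP-D3(BJ)/def2-SVP in the gas phase.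

Back to the barrier, and to the shifts in the same order. Set against B3LYP-D3(BJ)/def2-SVP, B3LYP/6-31G(d)//B3LYP-D3(BJ)/def2-SVP raises the barrier, counted from the separated molecules, by 11.6 kcal/mol; both barriers are in electronic energy in the gas phase. For the next name on the board, set against B3LYP-D3(BJ)/def2-SVP, M06-2X/6-31G(d)//B3LYP-D3(BJ)/def2-SVP moves the barrier, counted from the separated molecules, by 0.4 kcal/mol: the two values count as about the same; both barriers are in electronic energy in the gas phase. Staying with that name, set against B3LYP-D3(BJ)/def2-SVP, M06-2X/6-311+G(d,p)//B3LYP-D3(BJ)/def2-SVP raises the barrier, counted from the separated molecules, by 3.3 kcal/mol; both barriers are in electronic energy in the gas phase. On the next line, set against B3LYP-D3(BJ)/def2-SVP, PBE0-D3(BJ)/def2-TZVP//B3LYP-D3(BJ)/def2-SVP raises the barrier, counted from the separated molecules, by 4.9 kcal/mol; both barriers are in electronic energy in the gas phase. At the end of the row, set against B3LYP-D3(BJ)/def2-SVP, ωB97X-D/def2-TZVP//B3LYP-D3(BJ)/def2-SVP raises the barrier, counted from the separated molecules, by 8.5 kcal/mol; both barriers are in electronic energy in the gas phase.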